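Which bonds are made and broken in `CCC[C:7](=[CH2:2])[C:9](C(=O)OC)=[N+:3]=[N-:1]>>CCC[C:7]1=[C:9](C(=O)OC)[N:3]=[N:1][CH2:2]1`, and what margin goes with its barrier on a further step of the class? The step drawn here, read from left to right, is a 1,5-electrocyclisation of a vinyldiazo compound to a 3H-pyrazole.

The bond to be made is C2-N1, and as drawn no bond breaks. The reactant carries its diazo group on C9: N3 is bonded to C9 and bears the formal positive charge, while N1 is the terminal nitrogen and bears the formal negative charge. C9 also bears a methyl ester group and is joined by a single bond to C7. C7 bears a propyl chain and is doubly bonded to C2, a methylene end with two hydrogens. In the product, the new bond C2-N1 closes a five-membered ring of C2, C7, C9, N3 and N1, and neither nitrogen bears a formal charge. C2-C7 and C9-N3 drop to single bonds, and C7-C9 rises to a double bond. The ester group on C9 and the propyl chain on C7 now stand on neighbouring ring carbons, and C2 is the one ring atom that bears hydrogens.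

No structure was relaxed in a solvent model: each such model acts on the gas-phase geometries as they are; the barriers told here are electronic energies, all at B3LYP-D3(BJ)/def2-SVP; each barrier stands above the reactant at its lowest located minimum. The barrier of this step is 25.8 kcal/mol in a conductor-like polarizable continuum model of acetonitrile, 25.6 kcal/mol in the SMD (solvation model based on density) continuum model of acetonitrile; that makes a shift of -0.2 kcal/mol. With 97 steps of this class counted, the median shift of the barrier is -0.6 kcal/mol; eight of ten lie between -0.7 kcal/mol and -0.3 kcal/mol; this step, itself counted, lies above that span. With a further step of the class in view, the barrier in the SMD model of acetonitrile is estimated as the one in the conductor-like model of acetonitrile less 0.6 kcal/mol; the margin that goes with the estimate is 0.3 kcal/mol, the span's greatest distance from the median; that margin is on the change of model alone. Carried out on this step, the rule gives 25.8 kcal/mol less 0.6 kcal/mol, that is 25.2 kcal/mol, and the calculation in the SMD model of acetonitrile has 25.6 kcal/mol; the two lie 0.4 kcal/mol apart, outside the margin; without the 0.6 kcal/mol of the rule the gap is 0.2 kcal/mol, the smaller of the two: here the 0.6 kcal/mol takes the estimate further off.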